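Reading `C[C:9](/[CH:6]=[CH:2]/c1ccccc1F)=[N+:3]=[N-:1]>>C[C:9]1=[CH:6][C@H:2](c2ccccc2F)[N:1]=[N:3]1` from the drawing: C2 carries one hydrogen and the fluorophenyl ring, with fluorine ortho to the point of attachment. C6 carries one hydrogen and links C2 to C9. C9 carries the methyl group and the diazo unit, whose central N3 has the formal positive charge and whose terminal N1 has the formal negative charge. The step drawn here, read from left to right, is a 1,5-electrocyclisation of a vinyldiazo compound to a 3H-pyrazole.

The one new bond as drawn is C2-N1, which joins the two ends of the chain, so a ring closes. The product has a five-membered ring and no formal charges. Nothing breaks as drawn. C2-C6 and C9-N3 drop to single bonds and C6-C9 rises to a double bond, while N3-N1 is drawn double on both sides. C2 ends up with four neighbours: hydrogen, the fluorophenyl ring, C6 and N1.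

By bond order is meant the Wiberg bond order in the IAO basis, by charge the IAO charge, at B3LYP-D3(BJ)/def2-SVP.

How close are C2 and N1 at the saddle point? How far have the other bonds moved there? And do the charges on C2 and N1 shift on the way?

The calculation places the two ring-closing atoms at a C2-N1 distance of 2.26 Å at the transition state, against a C2-N1 distance of 1.49 Å at the product end of the path. The saddle point shows a bond order of 0.39 for C2-N1 at the transition state, next to a bond order of 1.33 for C2-C6 and a bond order of 1.49 for C6-C9. In the diazo unit there is a bond order of 2.13 for N3-N1. C2-N1 stands at 34% of its change in bond order. This is an early transition state.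

Charge-wise, the calculation has a charge of -0.17 e on C2 at the reactant end of the path and a charge of -0.18 e on C2 at the transition state. For the nitrogen end there is a charge of -0.13 e on N1 at the reactant end of the path and a charge of -0.10 e on N1 at the transition state. The path runs in one stage.

How high is the climb, and where does the step end? What follows is electronic energy at ωB97M-V/def2-TZVP on geometries from B3LYP-D3(BJ)/def2-SVP in the gas phase, with each barrier counted from the minimum at the reactant end of the path, wherever nothing else is named. The climb comes out as a 22.6 kcal/mol barrier at ωB97M-V/def2-TZVP//B3LYP-D3(BJ)/def2-SVP in the gas phase, in electronic energy, above the minimum at the reactant end of the path. The step ends with a -12.4 kcal/mol reaction energy at ωB97M-V/def2-TZVP//B3LYP-D3(BJ)/def2-SVP in the gas phase, in electronic energy, between the minima at the two ends of the path.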